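Let us write the step on the board and look at it slowly: `C(c1c2c([nH]n1)c(c(cc2)OC)[C:9]#[CH:4])(c1cc(c(OC)c(OC)c1)OC)=O.[N:7](c1ccc(cc1)OC)=[N+:8]=[N-:6]>>COc1ccc(-[n:7]2[c:9](-c3c(OC)ccc4c(C(c5cc(c(c(OC)c5)OC)OC)=O)n[nH]c34)[cH:4][n:6][n:8]2)cc1`.

The forecaster reasoned that no catalyst was there to help, so the azide would have to bend and the alkyne would have to distort before much bonding was gained. This is a cycloaddition of an azide to a terminal alkyne that gives the 1,5-triazole.

Let us read the drawing. We see C4 as the terminal alkyne carbon with its hydrogen, and C9 as the alkyne carbon on the fused ring. In the azide, N7 carries the anisyl ring, N8 is the middle nitrogen and N6 is the terminal one. C4-N6 forms and C9-N7 forms. The product has a five-membered ring of three nitrogens and two carbons.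

The forecaster had the structures, the bonds that change, the method and what was asked, but no number. The forecaster judged that the anisyl group would do little to activate the azide. It expected the indazole ring to polarize the alkyne only mildly. The forecaster reasoned that the two aryl groups must approach each other across the forming C9-N7 bond, and it expected some cost from that. It also thought that the ring could twist to relieve that cost. The forecaster pictured the two large partners attracted to each other before reaction, and it expected much of that attraction to be gone at the transition state. That loss should add to the barrier. The forecaster expected C4-N6 at the unsubstituted end to be the shorter of the new bonds. It expected C9-N7 between the substituted carbon and the substituted nitrogen to be the longer one.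

With those guesses on the board, we turn to the calculation. The neural network potential OrbMol v2 provided both energies and geometries. The potential was built to copy ωB97M-V/def2-TZVPD. A small network taught on similar steps at the potential's target DFT level corrected geometries and energies alike. The measure is gas-phase electronic energy, from the complex of both partners.

How high is the climb? Here we write down an activation barrier of 26.1 kcal/mol. The blind guess of 24.0 kcal/mol for the barrier lies 2.1 kcal/mol under the calculated value. The barrier is counted from one conformer and arrangement of the partners, and a lower one may exist.

Between the two sides of the arrow we note a -59.8 kcal/mol reaction energy between the minima at either end.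

Now the bonds. Wiberg bond orders and charges are from GFN2-xTB. The forming bonds come in with a bond order of 0.34 for C4-N6 at the saddle point and a bond order of 0.20 for C9-N7. Beside them on the board go a bond order of 2.50 for C4-C9, a bond order of 1.44 for N7-N8 and a bond order of 2.03 for N8-N6.

On the product side we note C4-N6 of length 1.36 Å at the end of the path and a C9-N7 distance of 1.37 Å at the product end.

We return to the saddle point for the distance at the terminal carbon, a C4-N6 distance of 2.04 Å in the transition structure. The guess of 2.05 Å for C4-N6 is 0.01 Å longer than the calculated value. At the aryl-bearing carbon we write a C9-N7 distance of 2.23 Å in the transition state. The guess of 2.27 Å for C9-N7 is 0.04 Å longer than the calculated value.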